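`COC[S@:9](C)=O.Clc1ccc([C:6](=[O:5])[O:3][OH:7])cc1`

S9-O7 and H7-O5 have to be made, and O7-H7 and O7-O3 have to be broken, in `COC[S@:9](C)=O.Clc1ccc([C:6](=[O:5])[O:3][OH:7])cc1>>COC[S@:9](C)(=O)=[O:7].Clc1ccc([C:6]([OH:5])=[O:3])cc1`.

As drawn, from left to right, this step is an oxidation of a sulfoxide to a sulfone by a peracid. The barrier is computed for the neutral sulfoxide and the neutral peracid in the gas phase, so it gives no rate, and this step alone does not show how a sulfoxide compares with its sulfide.

What does the sulfoxide bring to the reacting sulfur? S9 carries a methyl group, a methoxymethyl group and one oxygen, drawn doubly bonded. The methoxymethyl group is joined to S9 through its methylene carbon, and the ether oxygen stands on that carbon.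

What does the peracid bring? C6 carries O5, drawn as a carbonyl oxygen, and O3, drawn singly bonded. C6 is also attached to a benzene ring, which bears a chlorine at the para position. O3 is joined to O7, and O7 carries H7. The atoms O5, C6, O3, O7 and H7 form an open chain as drawn, with O5 and H7 at its two ends.

Which atoms take part in the bonds that change? O7 stands in both bonds that break, O7-H7 and O7-O3, and also in S9-O7, which forms. H7 stands in O7-H7 and in H7-O5, so it appears on both lists.

What is new in the products? S9 now bears two doubly bonded oxygens, O7 being the new one, and the sulfoxide has become a sulfone. At C6, O3-C6 rises to a double bond and C6-O5 drops to a single bond. O5 now bears the former H7, and the peracid has become a carboxylic acid.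

Both barriers count from the separated molecules, at B3LYP-D3(BJ)/def2-SVP, with geometries and harmonic frequencies of that level, as ideal gases at 298.15 K and 1 atm each; in this class two molecules meet at the saddle point. The Gibbs free energy of activation is the electronic barrier plus the changes in zero-point energy and thermal enthalpy, plus the entropy term, which is minus the temperature times the change in entropy. This step's barrier goes from 2.9 kcal/mol in electronic energy to 14.5 kcal/mol in free energy: by +11.6 kcal/mol. The entropy term alone comes to +11.4 kcal/mol: at the saddle point two molecules move as one unit, and free motion has turned into vibration. 53 steps counted for the class: a median correction of +11.0 kcal/mol, four in five between +10.4 kcal/mol and +11.7 kcal/mol; this step's correction lies inside that range. With only the electronic barrier of a further step in hand: add 11.0 kcal/mol, keep 0.7 kcal/mol as margin; at least four of five counted steps lay inside. Applied here the rule yields 13.9 kcal/mol, the calculation 14.5 kcal/mol; that leaves 0.6 kcal/mol, which is inside the margin.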